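How high is the barrier in this step, `c12c(c(C)ccc2)nc(c(c1)C#N)SCC(N(c1c(OCC)ccc([c:4]1)OCC)C[CH:8]=[CH2:1])=O>>CCOc1ccc(OCC)[c:4]2[C@H:8](CN(C(CSc3nc4c(cc3C#N)cccc4C)=O)c12)[CH2:1]`? In kind, the step is a closure of a five-membered ring by an aryl radical at an allyl group. Before any energy, a careful reader wants to know which bonds change. Comparing the two sides, C8-C4 forms, and C1-C8 falls to a single bond, which leaves C1 as a radical methylene carbon outside the new ring. Does any bond break? The drawn structures show none.

What sits on the reacting atoms? C4 is the radical carbon of the benzene ring, bonded to the ring carbon that carries nitrogen and to the ring carbon that carries an ethoxy group. C8 carries C1 and a methylene group bonded to that same nitrogen. The nitrogen also bears a carbonyl group, and that chain runs on through sulfur to a bicyclic ring with the cyano group.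

How long is the forming bond at the saddle point, and how long once made? The computed geometries give C8-C4 measuring 2.35 Å in the transition structure and C8-C4 measuring 1.52 Å at the path's product end. What of the double bond? The computation finds C1-C8 measuring 1.32 Å at the reactant end, C1-C8 measuring 1.34 Å at the transition state and C1-C8 measuring 1.48 Å at the path's end.

Only now does energy come into question. For the numbers that remain, the scale is gas-phase electronic energy, from the path's first minimum. The neural network potential OrbMol v2 supplied both geometries and energies. How high, then? This step carries a barrier of 1.7 kcal/mol. And where does it finish? The calculation places it at a reaction energy of -34.8 kcal/mol, from one end of the path to the other. The barrier comes from a single starting conformer. The potential aims to copy ωB97M-V with def2-TZVPD.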